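B: What does it cost the aryl radical in this structure to bond to its own allyl group?

A: Here is the step as drawn: `C1(=O)[C@@H]2CC[C@@H]([C@]3(C2)Cc2[c:2]c(OC[CH:3]=[CH2:7])ccc2C3=C1C)CC>>c1c2[c:2](c3C[C@]45[C@H](CC[C@@H](C(=O)C(=C5c3c1)C)C4)CC)[C@@H:3]([CH2:7])CO2`. Read left to right, the step is a five-membered ring closure by an aryl radical on an allyl group.

B: Read the reacting atoms off for me. Where does the open valence sit?

A: On C2, a ring carbon with no hydrogen. One of its neighbours in the ring bears the oxygen that carries the allyl group; the other bears a methylene of the fused skeleton. From the oxygen, the chain runs through a methylene to C3 and on to the terminal C7.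

B: Which alkene carbon does C2 bond to, and what changes there?

A: C3, the inner one. The C3-C2 bond forms, and C7-C3 becomes a single bond. As drawn, no bond breaks. In the product, C7 is a methylene carbon with the open valence.

B: How far apart are C3 and C2 in the transition structure, and how much has the alkene bond changed there?

A: The saddle point shows C3-C2 at 2.32 Å at the transition state, with a C7-C3 distance of 1.34 Å in the transition structure.

B: Set that beside the two sides of the step.

A: The alkene has C7-C3 of length 1.32 Å in the path's first minimum. C3 then carries C7-C3 measuring 1.48 Å at the end of the path and C3-C2 measuring 1.52 Å in the path's last minimum.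

B: How high does the barrier lie, then?

A: The zero is the starting minimum, with gas-phase free energy (Grimme's treatment of low modes, at 298 K and 1 atm). Behind structures and energies stands OrbMol v2 (a neural network potential). The computation finds a barrier of 3.1 kcal/mol. The path was traced from one initial conformer.

B: And the balance of the whole step?

A: The ring closure comes with a -33.2 kcal/mol reaction energy, between the two end minima. The potential aims to copy ωB97M-V/def2-TZVPD.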